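What does a reader see in `[CH2:5]=[CH:8][O:9][CH2:1]/[CH:7]=[CH:2]/COC` before any number is at hand? The forecaster reasoned that the six atoms C2, C7, C1, O9, C8 and C5 would close into one cyclic array with no intermediate on the way. The structures themselves say what has to change. C5-C2 forms, O9-C1 breaks, and the product `[CH2:1]=[CH:7][C@@H:2]([CH2:5][CH:8]=[O:9])COC` carries an aldehyde group and a terminal vinyl group on C2. The ring of six reacting atoms at the transition state has the boat shape.

What would the substituent do? The forecaster thought that the methoxymethyl group on C2 should neither help nor hurt the barrier to any degree worth counting. The forecaster argued that trading a carbon-carbon double bond for the double bond of the aldehyde should release energy. It reasoned that this release would keep the new carbon-carbon contact long at the saddle point, while the carbon-oxygen bond should already be stretched. The forecaster expected the boat to cost extra over a chair through eclipsing and a flagpole-like contact, and it guessed its barrier accordingly. The forecaster judged that the transition state would be central.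

What has to be known before anything else is geometry. How long is the new contact at the saddle point? The optimised structure has C5-C2 at 2.41 Å at the transition state, against C5-C2 at 1.55 Å at the product end of the path. On that distance: the blind forecast of 2.25 Å for C5-C2 at the transition state came out 0.16 Å too short. And the bond that is given up? It starts as O9-C1 at 1.42 Å at the reactant end of the path, and the saddle point shows O9-C1 at 1.99 Å at the transition state. The forecast of 1.95 Å for O9-C1 came out 0.04 Å too short, which counts as a hit.

Lengths alone do not say how much bonding is left, and that question needs a definition: the charges are IAO charges and the bond orders are of Wiberg's kind, in the IAO basis, at B3LYP-D3(BJ)/def2-SVP. With that settled, the saddle point has C5-C2 with a bond order of 0.29 at the transition state and O9-C1 with a bond order of 0.38. Measured as progress, C5-C2 stands at 30% of its change in bond order, and O9-C1 stands at 60% of its change in bond order. As for the sequence, along the path O9-C1 changes before C5-C2. What of the two bonds as a pair? In the calculation the two forming and breaking bonds have made 45% of their change in bond order on average at the transition state. Regarding the place of the saddle point on the path, the blind forecast that the transition state would be central holds: the transition state is central.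

There remains the height of the climb, and a height means nothing until its convention is fixed: energies are given in electronic energy with zero-point energy at ωB97M-V/def2-TZVP//B3LYP-D3(BJ)/def2-SVP in the gas phase, unless something else is named, and a barrier is counted from the minimum at the reactant end of the path. Across the whole step the calculation gives a reaction energy in electronic energy with zero-point energy between the minima at the two ends of the path at ωB97M-V/def2-TZVP//B3LYP-D3(BJ)/def2-SVP in the gas phase that comes to -15.3 kcal/mol. How high is the saddle point itself? For the boat it comes out as a barrier in electronic energy with zero-point energy above the minimum at the reactant end of the path at ωB97M-V/def2-TZVP//B3LYP-D3(BJ)/def2-SVP in the gas phase that comes to 35.9 kcal/mol. Set against this number, the blind forecast of 34.0 kcal/mol for the barrier in electronic energy with zero-point energy above the minimum at the reactant end of the path at ωB97M-V/def2-TZVP//B3LYP-D3(BJ)/def2-SVP in the gas phase came out 1.9 kcal/mol too low, which counts as a hit.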